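Take the groups in order in `O=[C:1]1[CH:2]=[C:4](C2CC2)[C@@H:3]1F>>O=[C:1]=[CH:2]/[C:4](C1CC1)=[CH:3]\F`. C3 carries the fluorine and one hydrogen. C4, its neighbour in the ring, carries the cyclopropyl group. C2 has only a hydrogen on it, and C1 is the carbonyl carbon, bonded to the oxygen. The ring as drawn has four carbons and one double bond in it. So the fluorine sits on a ring carbon right next to the carbonyl carbon, and the cyclopropyl group sits on the ring double bond, at the end that is bonded to C3.

On the right-hand side the ring is gone. C1 now has double bonds to the oxygen and to C2, and C3 stands at the end of a chain, double-bonded to C4 and still holding its fluorine. Nothing leaves and nothing comes in: left and right have the same atoms, and the oxygen, the fluorine and the cyclopropyl group all stay where they were. Reading the two drawings against each other, one bond breaks: C1-C3. C1-C2 rises to a double bond, C4-C3 rises to a double bond, and C2-C4 drops to a single bond.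

As drawn, from left to right, this step is an electrocyclic ring opening of a cyclobutenone to a vinylketene.

What height and what shape should a chemist look for here, with only the drawings in hand? The forecaster reasoned that the break of C1-C3 and the shift of the double bonds would belong to one concerted process. It expected a single transition state with no intermediate on the way. The forecaster mistakenly reasoned that the fluorine on C3 would turn outward during the break (the drawn product has it cis to C2, so it turns inward), and on that premise it thought that the lone pairs of fluorine would lower the barrier. The cyclopropyl group on C4 should act as a mild donor and should lower it a little further. The forecaster thought that the carbonyl carbon would pass readily into the ketene centre. On the forecaster's premises, all this should leave a barrier somewhat below that of the bare ring. The forecaster expected a step that gives off some energy, and it judged that the transition state should be central.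

Now for the calculation, followed from the reactant end. A note on the figures comes ahead of them: energies are given in electronic energy at B3LYP-D3(BJ)/def2-SVP in the gas phase, unless something else is named, and a barrier is counted from the minimum at the reactant end of the path. Bond orders are Wiberg bond orders in the IAO basis and charges are IAO charges.

The bond to keep an eye on is C1-C3. At each point of the path, read the energy, the length and the bond order side by side. How long is this bond on the way up?

4% into the stretch of the path in which the bonds change, the electronic energy at B3LYP-D3(BJ)/def2-SVP in the gas phase stands at 14.2 kcal/mol above the minimum at the reactant end of the path; C1-C3 is 1.68 Å long (bond order 0.83).

Next comes the top of the climb. Where on the path does it stand? The transition state lies at 54% of the stretch of the path in which the bonds change. And how high is it? The calculation finds a barrier of 33.7 kcal/mol in electronic energy above the minimum at the reactant end of the path at B3LYP-D3(BJ)/def2-SVP in the gas phase. Beside that figure, the second method gives a barrier of 37.2 kcal/mol in electronic energy above the minimum at the reactant end of the path at ωB97M-V/def2-TZVP//B3LYP-D3(BJ)/def2-SVP in the gas phase. The blind forecast of 26.0 kcal/mol for the barrier in electronic energy above the minimum at the reactant end of the path at B3LYP-D3(BJ)/def2-SVP in the gas phase was 7.7 kcal/mol too low.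

Back to the breaking bond: how far has it gone by the time the top comes? C1-C3 is half changed at 48% of the stretch of the path in which the bonds change. On where the top falls, the blind forecast that the transition state would be central holds: judged by how far the bond changes have come, the transition state is central. Turning to the shape of the climb, the forecast that the path would run in one stage holds: the path runs in one stage.

Past the top, what is left of C1-C3?

76% into the stretch of the path in which the bonds change, the electronic energy at B3LYP-D3(BJ)/def2-SVP in the gas phase stands at 28.9 kcal/mol above the minimum at the reactant end of the path; C1-C3 is 2.29 Å long (bond order 0.21). At 76% of that stretch the path is not yet at its end: the energy there lies 32.0 kcal/mol above the minimum at the product end of the path. The calculation gives a reaction energy in electronic energy between the minima at the two ends of the path at B3LYP-D3(BJ)/def2-SVP in the gas phase that comes to -3.1 kcal/mol.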